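I start from the drawing: `C[N:6]=[C:8]=Nc1ccc(C#N)cc1.[O:7]=[CH:9][OH:1]>>C[NH:6]/[C:8](=N/c1ccc(C#N)cc1)[O:7][CH:9]=[O:1]`. N6-H1 has to form, C8-O7 has to form, and O1-H1 has to break. The step drawn here, read from left to right, is an addition of a carboxylic acid to a carbodiimide over a ring of six, giving the O-acylisourea. Partner A is `C[N:6]=[C:8]=Nc1ccc(C#N)cc1`, which bears N6 and C8, and partner B is `[O:7]=[CH:9][OH:1]`, which bears O1, H1, O7 and C9.

I look at the atoms. N6 carries a methyl group. C8 stands between N6 and a second nitrogen, and that nitrogen carries a benzene ring with a cyano group. In the acid, C9 carries its own hydrogen, O7 is the carbonyl oxygen, and O1 holds H1. H1 passes from O1 to N6, and O7 attaches to C8. The drawing demands more than that. C9-O1 rises to a double bond. O7-C9 drops to a single bond. N6-C8 drops to a single bond.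

So I have questions. Does the proton move as one event with the new carbon-oxygen link? Which of the bonds has come furthest at the saddle point? Where on the path does that point lie?

I take the geometry next. The optimised structure has 1.20 Å for N6-H1 and 2.10 Å for C8-O7 and 1.30 Å for O1-H1 at the transition state. For scale, the calculation has O1-H1 at 1.00 Å at the reactant end of the path and C8-O7 at 1.41 Å at the product end of the path.

Lengths alone leave me without a common yardstick, so I need one. By bond order is meant the Wiberg bond order in the IAO basis, by charge the IAO charge, at B3LYP-D3(BJ)/def2-SVP. N6-H1 has made 55% of its change in bond order at the transition state. O1-H1 has made 56% of its change in bond order. C8-O7 has made 24% of its change in bond order. Along the path O1-H1 changes before C8-O7. Along the path O1-H1 and N6-H1 change together. I settle the position now: the transition state is central, and the path has a single stage.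

What moves in the reaction coordinate? The saddle point carries a single imaginary frequency of 766i cm-1. Of the stretching of the three forming and breaking bonds in the imaginary mode, O1-H1 makes up 55%.

How high is the climb? I fix the energy convention now. Unless something else is named, an energy here is an electronic energy at ωB97M-V/def2-TZVP on geometries from B3LYP-D3(BJ)/def2-SVP in the gas phase and a barrier is counted from the complex of the two partners. The calculation gives a barrier that comes to 18.0 kcal/mol above the complex of the two partners, in electronic energy at ωB97M-V/def2-TZVP//B3LYP-D3(BJ)/def2-SVP in the gas phase.

What does it cost to bend each partner into shape? The electronic distortion energy of partner A at B3LYP-D3(BJ)/def2-SVP in the gas phase, 16.9 kcal/mol, is smaller than that of partner B, 33.8 kcal/mol. I set that cost against the attraction between the partners. The 16.9 kcal/mol of electronic energy to distort partner A, the 33.8 kcal/mol of electronic energy to distort partner B and the electronic interaction energy of -48.6 kcal/mol between them add up to the barrier of 2.1 kcal/mol in electronic energy above the separated molecules at B3LYP-D3(BJ)/def2-SVP in the gas phase.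

Which partner gives electrons to which? I turn to the frontier orbitals. The gap from the HOMO of partner A to the LUMO of partner B at B3LYP-D3(BJ)/def2-SVP, 6.4 eV, and the gap from the HOMO of partner B to the LUMO of partner A at B3LYP-D3(BJ)/def2-SVP, 6.3 eV, are about the same.

Where does the step end? The path closes with a reaction energy that comes to -10.1 kcal/mol between the minima at the two ends of the path, in electronic energy at ωB97M-V/def2-TZVP//B3LYP-D3(BJ)/def2-SVP in the gas phase.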